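What does the drawing itself show? The ring of `CC(C)c1ccccc1-[n:7]1[n:1][n:8][c:3](C)[n:2]1` runs from N7 through N1, N8, C3 and N2 and back to N7. A methyl group sits on C3. On N7 sits a phenyl ring that carries an isopropyl group at its ortho position. N2 stands between C3 and N7, while N1 and N8 link the same two atoms the other way round. The step as drawn is `CC(C)c1ccccc1-[n:7]1[n:1][n:8][c:3](C)[n:2]1>>CC(C)c1ccccc1[N-:7][N+:2]#[C:3]C.[N:8]#[N:1]`. The step drawn here, read from left to right, is a loss of dinitrogen from a 2-substituted tetrazole to a nitrile imine. Two bonds break, C3-N8 and N7-N1. N1 and N8 leave as `N#N`, and what stays is `C[C:3]#[N+:2][N-:7]c1ccccc1C(C)C`, with a triple bond between N2 and C3, a formal positive charge on N2 and a formal negative charge on N7.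

The forecaster reasoned that the path would pass through a single transition state with no minimum on the way, the two ring bonds breaking unevenly. The forecaster argued that a stretching C3-N8 would leave a comfortable chain of N7, N1 and N8 on the aryl group while C3 took on nitrile character toward N2. It thought the methyl group on C3 should help that carbon along. The forecaster judged that N7-N1 breaking first would be the less favourable arrangement. The forecaster concluded that C3-N8 would lead and N7-N1 would lag. The forecaster reasoned that the nitrile imine would be a high-energy dipole, so the transition state should resemble the products and come late. The forecaster argued that the stabilised ring and the need to break two bonds at once would weigh on the barrier.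

So much for reasoning from the drawing. Now the calculation. Energies are given in electronic energy at B3LYP-D3(BJ)/def2-SVP in the gas phase and a barrier is counted from the minimum at the reactant end of the path, unless something else is named. By bond order is meant the Wiberg bond order in the IAO basis, by charge the IAO charge.

Near the start of the stretch, what do C3-N8 and N7-N1 measure? Once 1% of the stretch of the path in which the bonds change lies behind, the electronic energy at B3LYP-D3(BJ)/def2-SVP in the gas phase has come to 8.4 kcal/mol above the minimum at the reactant end of the path; C3-N8 measures 1.37 Å (bond order 1.29), N7-N1 measures 1.42 Å (1.17).

Does anything interrupt the path on its way? The blind forecast that the path would run in one stage holds: the path has a single stage.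

Where, then, does the transition state lie? 60% of the stretch of the path in which the bonds change lies before the transition state.

And how far have C3-N8 and N7-N1 gone by that point? The blind forecast that the transition state would be late holds: the two breaking bonds have made 68% of their change in bond order at the transition state, on average: by that measure (under 40% early, over 60% late) it is late; where it lies on the way, in per cent of the stretch, is another measure.

How high is this saddle point? The climb comes out as a barrier that comes to 45.1 kcal/mol in electronic energy above the minimum at the reactant end of the path at ωB97M-V/def2-TZVP//B3LYP-D3(BJ)/def2-SVP in the gas phase. Beside it stands a barrier that comes to 36.5 kcal/mol in electronic energy above the minimum at the reactant end of the path at B3LYP-D3(BJ)/def2-SVP in the gas phase. The blind forecast of 42.0 kcal/mol for the barrier in electronic energy above the minimum at the reactant end of the path at B3LYP-D3(BJ)/def2-SVP in the gas phase lies 5.5 kcal/mol over the calculated value.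

Do C3-N8 and N7-N1 change together, or one after the other? The blind forecast that C3-N8 would change before N7-N1 along the path does not hold: along the path C3-N8 lags behind N7-N1.

Where on the stretch does each of the two reach its midpoint? N7-N1 is half changed at 32% of the stretch of the path in which the bonds change, and C3-N8 is half changed at 55% of that stretch.

What remains of C3-N8 and N7-N1 beyond the transition state? Once 75% of the stretch of the path in which the bonds change lies behind, the electronic energy at B3LYP-D3(BJ)/def2-SVP in the gas phase has come to 32.8 kcal/mol above the minimum at the reactant end of the path; C3-N8 measures 2.03 Å (bond order 0.26), N7-N1 measures 2.30 Å (0.18).

The point at 75% of that stretch is not the path's end: its energy stands 16.6 kcal/mol above the minimum at the product end of the path. The step as drawn carries a reaction energy that comes to 16.2 kcal/mol in electronic energy between the minima at the two ends of the path at B3LYP-D3(BJ)/def2-SVP in the gas phase.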